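Reading the groups off `COC(=O)[C:4]#[N+:2][N-:1]C.C[CH:9]=[O:6]>>COC(=O)[C:4]1=[N:2][N:1](C)[C@H:9](C)[O:6]1`, a methyl ester group sits on C4, a methyl group on N1 and another methyl group on C9. The step drawn here, read from left to right, is a 1,3-dipolar cycloaddition of a nitrile imine to a carbonyl group. The left side holds two molecules. The first, `C[N-:1][N+:2]#[C:4]C(=O)OC`, is the nitrile imine: C4 is triple-bonded to N2, N2 carries the formal plus charge, and N1, its neighbour, carries the formal minus charge. The second, `C[CH:9]=[O:6]`, is acetaldehyde, with C9 as the carbonyl carbon and O6 as the carbonyl oxygen, joined by a double bond. The right side holds one molecule, `COC(=O)[C:4]1=[N:2][N:1](C)[C@H:9](C)[O:6]1`, with a ring of five atoms: C4, N2, N1, C9 and O6 in that order. Two bonds are new on the product side. C4-O6 forms between the ester-bearing carbon of the nitrile imine and the carbonyl oxygen. N1-C9 forms between the methyl-bearing nitrogen and the carbonyl carbon. No bond is gone outright. C4-N2 is a triple bond on the left and a double bond on the right. O6-C9 drops to a single bond. The formal charges on N1 and N2 are absent from the product as drawn. C9 is drawn there as a stereocentre with one defined configuration, which the flat drawing of the aldehyde carbon on the left does not have. The class is one in which two molecules become one; geometries, harmonic frequencies and energies are all computed at B3LYP-D3(BJ)/def2-SVP in the gas phase; each reaction energy is the difference between the separate, relaxed molecules of the two sides: what the product side has, less what the reactant side has; each species counts as an ideal gas at 1 atm, 298.15 K. The correction of this step is +19.6 kcal/mol: its reaction energy is -51.7 kcal/mol in electronic energy and -32.1 kcal/mol in free energy. By itself the entropy term is +16.1 kcal/mol: of two molecules' translation and rotation only one molecule's is left in the product; the remaining +3.5 kcal/mol of the correction comes from zero-point energy and thermal enthalpy. Taking every class together, over 22,021 computed steps in which two molecules become one, none larger than 28 non-hydrogen atoms, the middle one of the corrections is +18.1 kcal/mol; four in five stay between +16.1 kcal/mol and +19.7 kcal/mol; without a class to go by, the estimate is the electronic reaction energy plus 18.1 kcal/mol, give or take 2.0 kcal/mol. The margin is too narrow for some kinds of joining, though, whose correction is only about 15 kcal/mol. Counting this class alone, 67 steps give a median correction of +19.0 kcal/mol, four in five between +17.7 kcal/mol and +20.1 kcal/mol; this step's own correction lies inside that range. For a further step of the class: add 19.0 kcal/mol to its electronic reaction energy to obtain the one in free energy; margin 1.3 kcal/mol (how far that range reaches from its median); both margins are on the correction between the two kinds of energy, neither on the level's own error. For this step the count of molecules alone leads to -33.6 kcal/mol, the calculation to -32.1 kcal/mol: a gap of 1.5 kcal/mol, inside the count's margin of 2.0 kcal/mol. With the class known, -51.7 kcal/mol plus 19.0 kcal/mol comes to -32.7 kcal/mol, which leaves 0.6 kcal/mol to the computed -32.1 kcal/mol, inside the class's margin of 1.3 kcal/mol; of the two the class's rule lands nearer.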